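Which groups sit at the reacting atoms of `C/[CH:3]=[N+:8](/C)[O-:5].[CH2:9]=[CH2:4]>>C[C@H:3]1[N:8](C)[O:5][CH2:4][CH2:9]1`? C3 carries a methyl group and one hydrogen, and a double bond joins it to N8. N8 carries a further methyl group and the formal positive charge. O5, bonded to N8, carries the formal negative charge. In the partner, C9 and C4 are two bare methylene ends joined by a double bond.

As drawn, from left to right, this step is a 1,3-dipolar cycloaddition of a nitrone to an alkene.

Which bonds change? C3-C9 forms, joining the methyl-bearing carbon to one methylene end, and O5-C4 forms, joining the oxygen to the other. C3-N8 drops to a single bond, and C9-C4 drops to a single bond.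

What is new in `C[C@@H:3]1[CH2:9][CH2:4][O:5][N:8]1C`? A saturated five-membered ring, with N8 and O5 uncharged, and C3 a stereocentre bearing methyl, hydrogen, N8 and C9.

B3LYP-D3(BJ)/def2-SVP, gas phase, for energies, geometries and harmonic frequencies alike; in this class two molecules meet at the saddle point, and both barriers count from the separated molecules.

Vibrations keep half a quantum each even at absolute zero: the zero-point energy; its change on the way to the saddle point goes into the barrier.

This step's barrier goes from 9.3 kcal/mol in electronic energy to 11.6 kcal/mol with zero-point energy: by +2.3 kcal/mol.

In the 319 steps counted for this class the median correction is +1.6 kcal/mol, four in five from +1.2 kcal/mol to +1.9 kcal/mol; this step's correction lies over that range.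

The rule to carry over: electronic barrier plus 1.6 kcal/mol gives the barrier with zero-point energy, within 0.4 kcal/mol for at least four in five counted steps.

This step's own sum, 10.9 kcal/mol, misses the computed 11.6 kcal/mol by 0.7 kcal/mol: outside the margin.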